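Let us put the step on the board and look at it for a while: `COC(=O)[N:1]=[N+:5]=[N-:7].FC(F)(F)OC[C:9]#[CH:2]>>COC(=O)[n:1]1[n:5][n:7][cH:2][c:9]1COC(F)(F)F`.

The forecaster pictured the azide as the three-atom part of the addition and the triple bond of the other molecule as the two-atom part. We can read a good deal off the drawing ourselves. N1 carries the ester group, C2 is the terminal carbon of the triple bond, and C9 carries the methylene with the trifluoromethoxy group. On the right stands a five-membered ring of three nitrogens and two carbons. The two bonds that form are N1-C9 and N7-C2.

The step drawn here, read from left to right, is a 1,3-dipolar cycloaddition of an azide to an alkyne. Partner A is `COC(=O)[N:1]=[N+:5]=[N-:7]`, which bears N1, N5 and N7, and partner B is `[CH:2]#[C:9]COC(F)(F)F`, which bears C2 and C9.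

With the partners on the board, we follow the forecast a little further. The forecaster reasoned that the ester group on N1 would draw electron density out of the azide and lower its unoccupied orbital. It reasoned that the alkyne would be only mildly deactivated by its oxygen substituent. The forecaster argued that the linear alkyne would have to bend and that the azide would have to bend as well. It expected the barrier to be somewhat below that of a plain alkyl azide because of the ester group on N1.

On the geometry, the forecaster mistook N7 for the more nucleophilic end of the azide, which is in fact the substituted nitrogen N1, and reasoned that N7 would attack the terminal carbon C2. It expected N7-C2 to be the shorter new bond and N1-C9 the longer one. The forecaster expected both to be still extended relative to the product, and it judged that the transition state would be central.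

Now we open the calculation. The path runs in one stage. Before any height goes on the board, we agree on what an energy means here. Unless something else is named, an energy here is an electronic energy at ωB97M-V/def2-TZVP on geometries from B3LYP-D3(BJ)/def2-SVP in the gas phase and a barrier is counted from the separated molecules. Across the whole step we have a -68.3 kcal/mol reaction energy in electronic energy between the separate, relaxed molecules of the two sides at ωB97M-V/def2-TZVP//B3LYP-D3(BJ)/def2-SVP in the gas phase. Then comes the climb to the saddle point. A first figure is a barrier of 11.7 kcal/mol in electronic energy above the separated molecules at B3LYP-D3(BJ)/def2-SVP in the gas phase. Our reference figure is a barrier of 18.6 kcal/mol in electronic energy above the separated molecules at ωB97M-V/def2-TZVP//B3LYP-D3(BJ)/def2-SVP in the gas phase. The blind forecast of 25.0 kcal/mol for the barrier in electronic energy above the separated molecules at ωB97M-V/def2-TZVP//B3LYP-D3(BJ)/def2-SVP in the gas phase lies 6.4 kcal/mol over the calculated value.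

To see what the climb is made of, we take the two partners apart at the transition state. The electronic distortion energy of partner A at B3LYP-D3(BJ)/def2-SVP in the gas phase, 21.5 kcal/mol, is larger than that of partner B, 6.8 kcal/mol. Set against these costs stands an electronic interaction energy of -16.7 kcal/mol between the two distorted partners at the transition state at B3LYP-D3(BJ)/def2-SVP in the gas phase. Turning to the frontier orbitals, the gap from the HOMO of partner A to the LUMO of partner B at B3LYP-D3(BJ)/def2-SVP, 8.2 eV, is larger than the gap from the HOMO of partner B to the LUMO of partner A at B3LYP-D3(BJ)/def2-SVP, 6.5 eV.

For the charge that moves between the partners, we need a word on the bookkeeping. Charges are IAO charges and bond orders are Wiberg bond orders in the IAO basis, at B3LYP-D3(BJ)/def2-SVP. Partner A has taken up 0.07 e of charge at the transition state, and partner B has given up 0.07 e of charge at the transition state.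

Now we go to the two new bonds at the saddle point. The optimised structure has N1-C9 measuring 2.22 Å at the transition state. The forecast of 2.32 Å for N1-C9 is 0.10 Å longer than the calculated value and counts as a hit. In the same structure we read N7-C2 measuring 2.13 Å. The forecast of 2.14 Å for N7-C2 is 0.01 Å longer than the calculated value and counts as a hit. At the other end of the path we find N1-C9 measuring 1.38 Å at the product end of the path and N7-C2 measuring 1.37 Å.

Lengths are one ruler and bond orders are another. In bond orders the saddle point has a bond order of 0.24 for N1-C9 at the transition state and a bond order of 0.32 for N7-C2. Along the azide chain and the triple bond we have a bond order of 2.17 for N5-N7 and a bond order of 2.53 for C9-C2.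

How far have the new bonds come? N1-C9 has covered 20% of the way to its product bond order, and N7-C2 has covered 25% of the way to its product bond order. On average the two forming bonds stand at 23% of their change in bond order. The blind forecast that the transition state would be central does not hold: this is an early transition state.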